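`[CH2:1]=[N+:8]=[N-:9].c1coc([C:6]#[CH:3])n1>>c1coc([C:6]2=[CH:3][N:9]=[N:8][CH2:1]2)n1`

`[CH2:1]=[N+:8]=[N-:9].O=[N+]([O-])c1cccc([C:6]#[CH:3])c1>>O=[N+]([O-])c1cccc([C:6]2=[CH:3][N:9]=[N:8][CH2:1]2)c1`

One class holds both reactions shown: taken from left to right as drawn, either one is a 1,3-dipolar cycloaddition of a diazo compound to an alkyne.

One change between the two: the group on C6, an oxazole ring in the oxazol-2-yl member and a nitro-bearing phenyl ring in the 3-nitrophenyl member. Left-hand side, each member: two separate molecules, diazomethane, `[CH2:1]=[N+:8]=[N-:9]`, and a terminal alkyne, `c1coc([C:6]#[CH:3])n1` for the oxazol-2-yl member and `O=[N+]([O-])c1cccc([C:6]#[CH:3])c1` for the 3-nitrophenyl member. Right-hand side: one molecule, `c1coc([C:6]2=[CH:3][N:9]=[N:8][CH2:1]2)n1` for the oxazol-2-yl member and `O=[N+]([O-])c1cccc([C:6]2=[CH:3][N:9]=[N:8][CH2:1]2)c1` for the 3-nitrophenyl member, with a new five-membered ring of C1, N8, N9, C3 and C6. Bond changes, for both members: C1-C6 and N9-C3 are new bonds. C1-N8 drops to a single bond, and C6-C3, triple on the left, is double on the right. The formal charges on N8 and N9 are gone from the right-hand side. Where the changed group sits: directly on C6 on both sides, an atom whose bonds change. C6 is an alkyne carbon on the left and a ring carbon bonded to C1 and C3 on the right. The oxazole ring is attached through its carbon between oxygen and nitrogen. In the 3-nitrophenyl member, the nitro group stands on the phenyl ring, away from the atoms whose bonds change.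

Reaction energies are ranked with their signs, the more negative being the lower, and not ranked at 1.0 kcal/mol or less apart; either member's reaction energy is a difference between the separate, relaxed molecules of the two sides: right-hand side less left-hand side; at neither level is a structure relaxed again: reactants and products stand as optimised at B3LYP-D3(BJ)/def2-SVP; the four reaction energies are electronic energies, computed for the gas phase.

Taken at B3LYP-D3(BJ)/def2-SVP, the reaction energy is -60.2 kcal/mol in the oxazol-2-yl member's case and -55.0 kcal/mol in the 3-nitrophenyl member's; the two differ by 5.2 kcal/mol, with the oxazol-2-yl member the lower.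

At ωB97M-V/def2-TZVP the oxazol-2-yl member shows a reaction energy of -61.7 kcal/mol, the 3-nitrophenyl member one of -56.5 kcal/mol, so that the oxazol-2-yl member lies 5.2 kcal/mol lower.

Subtracting the oxazol-2-yl member's reaction energy from the 3-nitrophenyl member's gives the energy of a formal exchange: the 3-nitrophenyl member's reaction forwards, the oxazol-2-yl member's backwards.

Between B3LYP-D3(BJ)/def2-SVP and ωB97M-V/def2-TZVP the shifts in reaction energy are -1.5 kcal/mol for the oxazol-2-yl member, -1.5 kcal/mol for the 3-nitrophenyl member: the difference stays at +5.2 kcal/mol, the same to the tenth.

For 566 counted pairs from 491 reactions of the class, by size, reaction energies shift by 2.5 kcal/mol in the median and differences change by 0.5 kcal/mol; eight in ten differences change by no more than 1.4 kcal/mol; for the 448 pairs that can be ranked at B3LYP-D3(BJ)/def2-SVP, the ranking at ωB97M-V/def2-TZVP is the same in 405, reversed in 11 and too close to call in 32; this pair is one of the pairs counted for the class.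

For a pair of the class that was not counted, the difference at ωB97M-V/def2-TZVP can be put equal to the one at B3LYP-D3(BJ)/def2-SVP, a rule that is off by 1.4 kcal/mol or less eight times out of ten; the lower member stays the lower in 405 of 448 pairs that can be ranked; single reaction energies are shifted at least twice as much, 2.5 kcal/mol against 0.5 kcal/mol in the median; the accuracy of either level is not what these counts test.

In this pair the difference is the same to the tenth at both settings, within the rule's 1.4 kcal/mol; at B3LYP-D3(BJ)/def2-SVP as at ωB97M-V/def2-TZVP, the lower reaction energy belongs to the oxazol-2-yl member.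

How often such an estimate holds was counted on some computed cases of the class; for further cases it may hold less often.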